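The phenyl ring in `c1ccc([C:4]#[N+:2][S-:8])cc1` sits on C4. C4 is joined to N2 by a triple bond, and N2 is joined to the terminal S8, which carries the formal negative charge while N2 carries the formal positive one. In `C[C:6]#[C:3]c1ccoc1` a triple bond links C6 and C3, with a methyl group on C6 and a furan ring on C3.

Which atoms can meet? C4 and S8 are the two ends that must bond to the alkyne. The alkyne offers two carbons, and two orientations exist. Path 1, `c1ccc([C:4]#[N+:2][S-:8])cc1.C[C:6]#[C:3]c1ccoc1>>C[c:6]1[c:4](-c2ccccc2)[n:2][s:8][c:3]1-c1ccoc1`, joins C4 to C6 and S8 to C3: C4-C6 and S8-C3 form. Path 2, `c1ccc([C:4]#[N+:2][S-:8])cc1.C[C:6]#[C:3]c1ccoc1>>C[c:6]1[s:8][n:2][c:4](-c2ccccc2)[c:3]1-c1ccoc1`, joins C4 to C3 and S8 to C6: C4-C3 and S8-C6 form. Each product holds a five-membered ring in which sulfur and nitrogen are bonded to each other. In the product of path 1 the phenyl-bearing carbon stands beside the methyl-bearing carbon, and sulfur stands beside the furan-bearing carbon. In the product of path 2 the phenyl-bearing and furan-bearing carbons stand side by side, and sulfur stands beside the methyl-bearing carbon.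

What might one expect from these structures? The forecaster reasoned that the new carbon-carbon bond would run ahead of the sulfur bond. It reasoned that the alkyne carbon taking the sulfur bond would have to carry the developing charge or radical character. The forecaster thought that a furan ring could spread that character by conjugation, and that a methyl group would do this far less well. It inferred that C6 should take the bond from C4 and that C3 should take the bond from S8. The forecaster expected that path 2 would suffer, since its sulfur bond to the methyl-bearing carbon should get no conjugative help. The forecaster expected that path 1 would have the lower barrier. It guessed a definite size for the gap as well.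

For the energies, the level is ωB97M-V/def2-TZVP//B3LYP-D3(BJ)/def2-SVP in the gas phase, the energies are given in electronic energy and a barrier is counted from the separated molecules, unless something else is named. On the order of the two barriers, the blind forecast that path 1 would have the lower barrier does not hold: the barrier in electronic energy above the separated molecules at ωB97M-V/def2-TZVP//B3LYP-D3(BJ)/def2-SVP in the gas phase on path 2, 12.3 kcal/mol, is lower than that on path 1, 15.1 kcal/mol. Now the size of the gap. The blind forecast of 1.8 kcal/mol for the gap by which path 1 would lie below the other, both barriers taken in electronic energy above the separated molecules at ωB97M-V/def2-TZVP//B3LYP-D3(BJ)/def2-SVP in the gas phase, came out 4.6 kcal/mol too large.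

What does this give for the fork itself? In the calculation, the barrier in electronic energy above the separated molecules at ωB97M-V/def2-TZVP//B3LYP-D3(BJ)/def2-SVP in the gas phase of path 1 lies 2.8 kcal/mol above that of path 2, and path 2 is favoured over path 1, of the paths computed.

Do the two ring products stand apart in energy? The reaction energy in electronic energy between the separate, relaxed molecules of the two sides at ωB97M-V/def2-TZVP//B3LYP-D3(BJ)/def2-SVP in the gas phase on path 2, -83.2 kcal/mol, and that on path 1, -82.4 kcal/mol, are about the same.

How far have the bonds moved at the two saddle points? The bond orders are of Wiberg's kind, in the IAO basis and the charges are IAO charges, at B3LYP-D3(BJ)/def2-SVP. The transition state is early in both paths. The two paths are about the same in the mean share of their change in bond order that the two forming bonds have made, the charge on C4 and the charge on S8, all at the transition state.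

What, then, sets the two saddle points apart? The balance between the two forming bonds is the next question. The synchronicity at the transition state of path 2, 0.87, is smaller than that at the transition state of path 1, 0.97. S8-C3 and C4-C6 are about equally far along at the transition state of path 1.

And the two alkyne carbons? Path 1 shows C6 with a charge of -0.08 e at the transition state of path 1 and C3 with a charge of -0.05 e. Path 2 shows C3 with a charge of -0.11 e at the transition state of path 2 and C6 with a charge of -0.02 e.

One more pair of barriers stands beside those already given. The barrier in electronic energy above the separated molecules at B3LYP-D3(BJ)/def2-SVP in the gas phase on path 2, 9.1 kcal/mol, is lower than that on path 1, 11.3 kcal/mol.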